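The ring of six reacting atoms at the transition state of `O=[N+]([O-])[C:5]#[C:3][CH2:2][O:7][CH:4]=[CH2:9]>>O=[N+]([O-])[C:5]([CH2:9][CH:4]=[O:7])=[C:3]=[CH2:2]` runs through C2, C3, C5, C9, C4 and O7 and closes back on C2. In the reactant the same six atoms lie along an open chain. C9 is the methylene end of a vinyl group, and its partner in the double bond, C4, carries the ether oxygen O7. On its other side O7 is joined to the methylene carbon C2, which is attached to C3, one carbon of a triple bond. The other carbon of that triple bond, C5, bears the nitro group. Five bonds connect the chain, and O7-C2 is the one in the middle. The two chain ends, C9 and C5, share no bond as drawn.

Three electron pairs have to be redistributed: one of the vinyl double bond, the pair of the single bond O7-C2, and one of the triple bond. The new bond C9-C5 forms and joins the chain ends, while O7-C2 breaks and opens the chain in the middle. C4-O7 rises to a double bond and C9-C4 drops to a single bond, so C4 becomes the carbon of an aldehyde group and O7 its oxygen. C2-C3 rises to a double bond and C3-C5 drops from a triple to a double bond, so C3 carries double bonds to both neighbours and C2, C3 and C5 make up an allene. C2 is its terminal methylene carbon, and C5 holds the nitro group and the new methylene link C9 to the aldehyde carbon. No hydrogen atom changes its partner, the bonds of the nitro group lie outside the ring, and the product is an isomer of the reactant. What remains to ask is how high the saddle point between these two structures stands.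

No structure was relaxed in a solvent: each number there rests on single points at the gas-phase geometries and is set against the gas phase; energies are electronic, at B3LYP-D3(BJ)/def2-SVP, the barrier counted from the minimum at the reactant end of the path; 0.5 kcal/mol or less counts as about the same. For this rearrangement the calculation gives a barrier of 20.7 kcal/mol in the gas phase. Acetonitrile lowers the barrier by 1.4 kcal/mol in the conductor-like model and lowers it by 1.8 kcal/mol in SMD. Toluene lowers the barrier by 0.7 kcal/mol in the conductor-like model and lowers it by 0.8 kcal/mol in SMD. In the conductor-like model the barrier comes out 0.7 kcal/mol lower in acetonitrile than in toluene. Charges are IAO charges. The labelled atoms are C2, C3, C4, C5, O7 and C9 as drawn, and at them C9-C5 forms, O7-C2 breaks, C4-O7 and C2-C3 rise to double bonds, C9-C4 drops to a single bond and C3-C5 drops to a double bond. Signs aside, the labelled atoms bear 0.11 e more charge at the transition state than at the reactant end of the path. In every 100 steps computed alike whose labelled atoms bear over 0.10 e more charge, signs aside, at the transition state, acetonitrile in the conductor-like model lowers the barrier in 71, raises it in 9 and leaves it about the same in 20: this step belongs to the 71 with the lower barrier; in SMD acetonitrile lowers this step's barrier.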